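`CS[C:6](=[S:5])[O:8][C@H:4](C#N)[CH3:3]`

C4 bears a cyano group, a hydrogen and the oxygen O8, and next door C3 is a methyl carbon, with H3 among its hydrogens. O8 links C4 to the thiocarbonyl carbon C6, which also carries the sulfur S5 as its double-bonded partner and a methylthio group. The step as drawn: `CS[C:6](=[S:5])[O:8][C@H:4](C#N)[CH3:3]>>CS[C:6]([SH:5])=[O:8].N#C[CH:4]=[CH2:3]`. As drawn, from left to right, this step is a Chugaev elimination. H3 passes from C3 to S5: H3-S5 forms and H3-C3 breaks. C4-O8 breaks as well, and the one molecule becomes two. At the saddle point the reacting atoms form a ring of six atoms. C3-C4 rises to a double bond, giving the alkene with the cyano group on C4. O8-C6 rises to a double bond and C6-S5 drops to a single bond, leaving C6 with a carbonyl oxygen, a thiol sulfur and the methylthio group. Geometries from B3LYP-D3(BJ)/def2-SVP; on them electronic energies in the gas phase, barriers from the reactant at its lowest located minimum. -1.1 kcal/mol: by so much this step's barrier moves from M06-2X/def2-TZVP, 45.1 kcal/mol, to ωB97M-V/def2-TZVP, 44.0 kcal/mol. Eight of ten of the 105 steps of its class computed alike show a move between -2.0 kcal/mol and -1.1 kcal/mol, with a median of -1.6 kcal/mol: this step lies at the upper edge of that span. The barrier at M06-2X/def2-TZVP with the class's median added came within 0.5 kcal/mol of the barrier at ωB97M-V/def2-TZVP in eight of ten or more of these steps: allow for as much on a next step of the class. Taken as it is, this step's barrier at M06-2X/def2-TZVP misses the one at ωB97M-V/def2-TZVP by 1.1 kcal/mol; with the median added the sum reads 43.5 kcal/mol and misses by 0.5 kcal/mol: within the allowance. This step is itself among the 105 steps counted.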